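Problem as set: `C[C:5](=O)[CH:1](C)[C:7]#[C:4]C>>C[C:5](=O)[C:4](C)=[C:7]=[CH:1]C` shows an acetyl group changing its place on a propargyl unit, and the product is an allene. How high is the barrier, and which of the two bonds to the acyl carbon C5, C5-C1 or C5-C4, is further along at the transition state? Convention for the answer: the level is B3LYP-D3/TZVP in the gas phase and the energies are given in electronic energy, unless something else is named; a barrier is counted from the reactant as the data set optimised it on its own. The RGD1 data set gives the energies, at B3LYP-D3/TZVP; ours, on the set's geometries, are the bond orders and charges, at B3LYP-D3(BJ)/def2-SVP; the set assigned the saddle point to this reaction with a trained classifier, and it reports no path followed from it at a DFT level. The data set lists this step in the opposite direction: the side told here as the reactant is the one that it lists as the product, and the barrier told here is counted from the data set's own energies of the saddle point and of that side.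

Solution. I read the structures before anything else. The reactant `C[C:5](=O)[CH:1](C)[C:7]#[C:4]C` has the carbonyl carbon C5 bonded to C1, a carbon that also bears a hydrogen, a methyl group and the alkyne carbon C7. C7 is triply bonded to C4, and C4 bears a methyl group. In the product `C[C:5](=O)[C:4](C)=[C:7]=[CH:1]C` C5 is bonded to C4. So C5-C1 breaks and C5-C4 forms. The C4-C7 bond drops to a double bond, and C1-C7 rises to a double bond, which makes C7 the middle carbon of the allene. Nothing is gained and nothing leaves, so this is a rearrangement within one molecule. The reacting atoms C1, C7, C4 and C5 form a ring of four atoms at the transition state, with C5 bonded in part to both ends of the three-carbon unit.

What kind of barrier would one guess from the drawing alone? The forecaster reasoned that the carbonyl pi system could take up density from the breaking bond while giving some toward C4. It thought that an acyl group should therefore migrate better than a plain alkyl group would. The forecaster argued that the nearly linear three-carbon unit would have to bend before C5 could reach C4, and that the alkyne would have to rehybridise in part toward the allene. It expected the bridged four-atom array to set the barrier, and it expected little help from the energy of the reaction. The forecaster concluded that the barrier should be high.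

For this case the calculation gives a 56.3 kcal/mol barrier in electronic energy at B3LYP-D3/TZVP in the gas phase (above the reactant as the data set optimised it on its own). On the barrier: the blind forecast of 42.0 kcal/mol for the barrier in electronic energy at B3LYP-D3/TZVP in the gas phase (above the reactant as the data set optimised it on its own) lies 14.3 kcal/mol under the calculated value. Between the two sides the calculation gives a reaction energy of -6.9 kcal/mol in electronic energy at B3LYP-D3/TZVP in the gas phase (between the molecules of the two sides, each as the data set optimised it on its own). For the way back it gives a 63.2 kcal/mol reverse barrier in electronic energy at B3LYP-D3/TZVP in the gas phase (above the product as the data set optimised it on its own).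

Next question: how long are the two bonds to C5 at the saddle point? The forecaster expected both to be long and roughly symmetric. It reasoned that the forming bond should be a little longer than the breaking one, because the alkyne carbon would be only partly bent toward C5.

In the calculated geometry, C5-C4 at the transition state, 2.00 Å, is shorter than C5-C1, 2.08 Å. The forecaster's guess that the forming bond would be the longer one did not hold. On the breaking bond: the blind forecast of 2.10 Å for C5-C1 at the transition state is 0.02 Å longer than the calculated value and counts as a hit. On the forming bond: the forecast of 2.20 Å for C5-C4 is 0.20 Å longer than the calculated value.

Lengths of two different bonds do not say directly how far each has changed, so I turn to bond orders. A note on terms: by bond order is meant the Wiberg bond order in the IAO basis, by charge the IAO charge, at B3LYP-D3(BJ)/def2-SVP on the data set's geometries. The saddle point shows C5-C1 with a bond order of 0.38 at the transition state and C5-C4 with a bond order of 0.37. On how far each has come: C5-C1 has made 61% of its change in bond order, and C5-C4 has made 38% of its change in bond order. On the pair as a whole: the two forming and breaking bonds have made 50% of their change in bond order on average, and the transition state is central. The two bonds of the carbon chain appear as C4-C7 with a bond order of 2.18 at the transition state and C1-C7 with a bond order of 1.28. For the charges the calculation gives 0.42 e on C5, -0.22 e on C1 and -0.08 e on C4.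

The answer: a barrier of 56.3 kcal/mol in electronic energy at B3LYP-D3/TZVP in the gas phase (above the reactant as the data set optimised it on its own); C5-C1 further along than C5-C4 at the transition state.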